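`CC(=O)/[CH:2]=[N+:9](/C)[O-:3].COC(OC)[C:5]#[CH:1]>>COC(OC)[C:5]1=[CH:1][O:3][N:9](C)[C@@H:2]1C(C)=O`

`CC(=O)/[CH:2]=[N+:9](/C)[O-:3].c1coc([C:5]#[CH:1])n1>>CC(=O)[C@H:2]1[N:9](C)[O:3][CH:1]=[C:5]1c1ncco1`

The pair shown is made of two reactions of a single class: each time, from left to right as drawn, a 1,3-dipolar cycloaddition of a nitrone to an alkyne.

The two structures differ at one position: the group on C5 is dimethoxymethyl in the dimethoxymethyl member and oxazol-2-yl in the oxazol-2-yl member. On the left-hand side of each reaction stand two separate molecules. One is the same nitrone in both members, with the double bond C2-N9, an acetyl group on C2, a methyl group on N9, a positive formal charge on N9 and a negative one on O3. The other is a terminal alkyne with the triple bond C5-C1, a hydrogen on C1 and the varied group on C5. The right-hand side of each reaction is one molecule, with a five-membered ring of C2, N9, O3, C1 and C5. Two bonds are new there: C2-C5 forms and O3-C1 forms. C2-N9 drops to a single bond, C5-C1 is drawn as a double bond in place of the triple bond, and the formal charges on N9 and O3 are gone. The varied group is bonded to C5 on both sides, so it sits on an atom whose bonds change. In the dimethoxymethyl member, the atom attached to C5 is the carbon bearing the two methoxy groups; in the oxazol-2-yl member, it is the ring carbon between the ring oxygen and the ring nitrogen.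

Structures are not part of the comparison: reactants and products are those optimised at B3LYP-D3(BJ)/def2-SVP for both levels; the four reaction energies are electronic energies, computed for the gas phase; one definition serves both members: right-hand side less left-hand side, taken between the separate, relaxed molecules of the two sides; which member has the lower, that is the more negative, reaction energy is said only for differences above 1.0 kcal/mol.

At B3LYP/def2-SVP, -42.7 kcal/mol is computed as the reaction energy of the dimethoxymethyl member, -45.5 kcal/mol as that of the oxazol-2-yl member; the difference comes to 2.8 kcal/mol, and the lower value belongs to the oxazol-2-yl member.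

At B3LYP-D3(BJ)/def2-SVP the dimethoxymethyl member shows a reaction energy of -51.1 kcal/mol, the oxazol-2-yl member one of -53.1 kcal/mol: the oxazol-2-yl member is lower in reaction energy by 2.0 kcal/mol.

Subtracting the dimethoxymethyl member's reaction energy from the oxazol-2-yl member's gives the energy of a formal exchange: the oxazol-2-yl member's reaction forwards, the dimethoxymethyl member's backwards.

The dimethoxymethyl member's reaction energy shifts by -8.4 kcal/mol between B3LYP/def2-SVP and B3LYP-D3(BJ)/def2-SVP; the oxazol-2-yl member's shifts by -7.6 kcal/mol; the difference was -2.8 kcal/mol and becomes -2.0 kcal/mol: a change of 0.8 kcal/mol.

The count for this class covers 482 pairs built from 461 reactions: a pair's difference changes by a median of 0.6 kcal/mol, against 6.6 kcal/mol for a reaction energy alone, both as sizes; in eight pairs out of ten the change is 1.2 kcal/mol or less; a lower member is named at B3LYP/def2-SVP in 345 pairs; at B3LYP-D3(BJ)/def2-SVP that member stays lower in 291, gives way in 1, and the call is too close in 53; this pair is one of the pairs counted for the class.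

In the case of one more pair from this class, estimate the difference at B3LYP-D3(BJ)/def2-SVP by the one at B3LYP/def2-SVP; eight times out of ten the two lie within 1.2 kcal/mol; the lower member stays the lower in 291 of 345 pairs that can be ranked; single reaction energies are shifted at least twice as much, 6.6 kcal/mol against 0.6 kcal/mol in the median; the 1.2 kcal/mol reflects how the differences scatter, not how accurate either level is.

Held against that rule, this pair's difference changes by 0.8 kcal/mol, within the rule's 1.2 kcal/mol; at B3LYP/def2-SVP as at B3LYP-D3(BJ)/def2-SVP, the lower reaction energy belongs to the oxazol-2-yl member.

How often such an estimate holds was counted on some computed cases of the class; for further cases it may hold less often.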